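The furan `Cl[c:1]1[cH:9][cH:7][cH:2]o1` carries a chlorine on C1, the carbon next to the ring oxygen; C2, on the other side of that oxygen, carries hydrogen. C9 and C7 complete the five-membered ring, with C9 joined to C1 and C7 joined to C2. The alkene `[CH2:8]=[C:5](F)C(=O)OC` has two unlike ends: C5 bears a fluorine and the ester group, and C8 is a methylene end. Two new carbon-carbon bonds must join the molecules, and they can be paired in two ways. In the meta pairing C1-C8 and C2-C5 form; in the ortho pairing C1-C5 and C2-C8 form. C8-C5 drops to a single bond. C1-C9 and C7-C2 drop to single bonds, and C9-C7 rises to a double bond. Each pairing comes in an exo and an endo form, which gives four paths: exo meta, endo ortho, exo ortho and endo meta. Exo meta runs as `Cl[c:1]1o[cH:2][cH:7][cH:9]1.COC(=O)[C:5](F)=[CH2:8]>>COC(=O)[C@:5]1(F)[C@@H:2]2O[C@@:1](Cl)([CH:9]=[CH:7]2)[CH2:8]1`, and endo ortho runs as `Cl[c:1]1o[cH:2][cH:7][cH:9]1.COC(=O)[C:5](F)=[CH2:8]>>COC(=O)[C@@:5]1(F)[C@:1]2(Cl)O[C@@H:2]([CH:7]=[CH:9]2)[CH2:8]1`. The exo ortho path ends in `COC(=O)[C@]1(F)C[C@H]2C=C[C@]1(Cl)O2`, and the endo meta path ends in `COC(=O)[C@@]1(F)C[C@@]2(Cl)C=C[C@@H]1O2`. On all four paths the reacting atoms form a ring of six atoms at the transition state.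

The forecaster reasoned that the lone pairs of the chlorine on C1 would push density toward C2 and make it the more nucleophilic end of the furan. It expected C8 to be the electron-poor end of the alkene, since the ester and the fluorine should pull density away from it. The forecaster expected that the strongest contact would pair C2 with C8 in the ortho pairing. The meta pairing should be slower, because it would force C2 onto the substituted C5 and leave C1-C8 to carry the bond formation. The forecaster reasoned that endo placement of the ester would be modestly favoured for both pairings, and that this effect would be smaller than the effect of the pairing. The forecaster expected that the endo ortho path would have the lowest barrier, that the exo ortho path and the endo meta path would come next in that order, and that the exo meta path would have the highest.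

Energies are given in electronic energy at ωB97M-V/def2-TZVP//B3LYP-D3(BJ)/def2-SVP in the gas phase, unless something else is named, and a barrier is counted from the separated molecules. Turning to the four barriers, the blind forecast that the barriers would rise in the order the endo ortho path, the exo ortho path, the endo meta path and the exo meta path stays open: the calculation does not settle it: in rising order of the barrier in electronic energy above the separated molecules at ωB97M-V/def2-TZVP//B3LYP-D3(BJ)/def2-SVP in the gas phase: the endo ortho path, 19.6 kcal/mol, and the exo ortho path, 19.6 kcal/mol, and the endo meta path, 19.7 kcal/mol, and the exo meta path, 19.7 kcal/mol, about the same. For the two ortho paths, the barrier in electronic energy above the separated molecules at ωB97M-V/def2-TZVP//B3LYP-D3(BJ)/def2-SVP in the gas phase of the endo ortho path and that of the exo ortho path lie 0.0 kcal/mol apart, which counts as about the same. The endo ortho path and the exo ortho path lie too close to name a winner. Over all four paths the calculation gives a range of 0.1 kcal/mol between the lowest and the highest value of the barrier in electronic energy above the separated molecules at ωB97M-V/def2-TZVP//B3LYP-D3(BJ)/def2-SVP in the gas phase in the series. A second set of barriers stands beside these: a barrier on the exo meta path of 15.6 kcal/mol in electronic energy above the separated molecules at B3LYP-D3(BJ)/def2-SVP in the gas phase and a barrier on the endo ortho path of 15.4 kcal/mol in electronic energy above the separated molecules at B3LYP-D3(BJ)/def2-SVP in the gas phase. With them come a barrier on the exo ortho path of 14.4 kcal/mol in electronic energy above the separated molecules at B3LYP-D3(BJ)/def2-SVP in the gas phase and a barrier on the endo meta path of 16.1 kcal/mol in electronic energy above the separated molecules at B3LYP-D3(BJ)/def2-SVP in the gas phase.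

The transition states themselves come next. The charges are IAO charges and the bond orders are of Wiberg's kind, in the IAO basis, at B3LYP-D3(BJ)/def2-SVP. The transition state is central in all four paths. Bond by bond, C1-C8 has made 53% of its change in bond order at the transition state of the exo meta path, and C2-C5 has made 33% of its change in bond order. Then C1-C5 has made 30% of its change in bond order at the transition state of the endo ortho path, and C2-C8 has made 56% of its change in bond order. C2-C8 is further along than C1-C5 at the transition state of the endo ortho path. Next, C1-C5 has made 28% of its change in bond order at the transition state of the exo ortho path, and C2-C8 has made 56% of its change in bond order. C2-C8 is further along than C1-C5 at the transition state of the exo ortho path. Finally, C1-C8 has made 52% of its change in bond order at the transition state of the endo meta path, and C2-C5 has made 35% of its change in bond order.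

The charges on the two alkene carbons set the four structures side by side. The computed values begin with -0.30 e on C8 at the transition state of the exo meta path and 0.20 e on C5. Next stand -0.29 e on C8 at the transition state of the endo ortho path and 0.19 e on C5. Then come -0.29 e on C8 at the transition state of the exo ortho path and 0.19 e on C5. The set closes with -0.30 e on C8 at the transition state of the endo meta path and 0.20 e on C5.

On the product side, in rising order of the reaction energy in electronic energy between the separate, relaxed molecules of the two sides at ωB97M-V/def2-TZVP//B3LYP-D3(BJ)/def2-SVP in the gas phase: the endo meta path, -17.0 kcal/mol, and the exo meta path, -17.0 kcal/mol, about the same; the exo ortho path, -15.9 kcal/mol, and the endo ortho path, -15.5 kcal/mol, about the same.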